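How high is the barrier for this hydrogen's move along the chain, and how far does that number differ from one level of theory to the next?

Take the bonds in `C=C/[C:8](C(N)=O)=[CH:9]\[CH:4]=[CH:3]/[CH3:7]>>C=C[C@H:8](C(N)=O)/[CH:9]=[CH:4]\[CH:3]=[CH2:7]`: H7-C8 has to be made and H7-C7 has to be broken. In the reactant, C7 is the methyl carbon at one end of a run of five carbons, C7, C3, C4, C9 and C8. C8, at the other end, carries a vinyl group and the amide group, and it is doubly bonded to C9. In the drawn product, C8 bears the former H7 and no double bond to C9 remains, while C7 has become a methylene end. Reading the two drawings side by side, C9-C8 drops to a single bond and C3-C4 drops to a single bond, while C4-C9 rises to a double bond and C7-C3 rises to a double bond.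

The step drawn here, read from left to right, is a [1,5]-sigmatropic hydrogen shift.

The saddle point, in which the amide carbonyl group is s-trans to the reacting C8-C9 bond, and the minima on both sides were optimised at B3LYP-D3(BJ)/def2-SVP in the gas phase. Those structures stay as they are, and every other level here is a single point on them.

What is open? How high does the saddle point lie at the level of the geometry? What does each other level do to that number? And where does the product lie at each of them?

For all that comes now, energies are given in electronic energy at B3LYP-D3(BJ)/def2-SVP in the gas phase and a barrier is counted from the reactant at its lowest located minimum, unless something else is named.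

Let us take the shifts in turn, beginning with the level that swaps the basis set alone. With B3LYP-D3(BJ)/def2-SVP as the reference, B3LYP-D3(BJ)/6-31G(d)//B3LYP-D3(BJ)/def2-SVP gives a barrier, counted from the reactant at its lowest located minimum, that is 1.7 kcal/mol higher, in electronic energy in the gas phase. Next comes a level that keeps the basis set and swaps the functional. With B3LYP-D3(BJ)/def2-SVP as the reference, PBE0-D3(BJ)/def2-SVP//B3LYP-D3(BJ)/def2-SVP gives a barrier, counted from the reactant at its lowest located minimum, that is 2.0 kcal/mol lower, in electronic energy in the gas phase. Two levels remain, and each brings a new functional and a new basis set. With B3LYP-D3(BJ)/def2-SVP as the reference, M06-2X/def2-TZVP//B3LYP-D3(BJ)/def2-SVP gives a barrier, counted from the reactant at its lowest located minimum, that is 1.9 kcal/mol higher, in electronic energy in the gas phase. For the remaining one, with B3LYP-D3(BJ)/def2-SVP as the reference, ωB97X-D/6-311+G(d,p)//B3LYP-D3(BJ)/def2-SVP gives a barrier, counted from the reactant at its lowest located minimum, that is 1.1 kcal/mol higher, in electronic energy in the gas phase.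

Now the barriers themselves, in the same order. The level of the geometry gives a barrier that comes to 39.6 kcal/mol in electronic energy above the reactant at its lowest located minimum at B3LYP-D3(BJ)/def2-SVP in the gas phase. With the basis set swapped, the calculation arrives at a barrier that comes to 41.3 kcal/mol in electronic energy above the reactant at its lowest located minimum at B3LYP-D3(BJ)/6-31G(d)//B3LYP-D3(BJ)/def2-SVP in the gas phase. With the functional swapped, the step has a barrier that comes to 37.6 kcal/mol in electronic energy above the reactant at its lowest located minimum at PBE0-D3(BJ)/def2-SVP//B3LYP-D3(BJ)/def2-SVP in the gas phase. The third single point yields a barrier that comes to 41.5 kcal/mol in electronic energy above the reactant at its lowest located minimum at M06-2X/def2-TZVP//B3LYP-D3(BJ)/def2-SVP in the gas phase. The fourth yields a barrier that comes to 40.7 kcal/mol in electronic energy above the reactant at its lowest located minimum at ωB97X-D/6-311+G(d,p)//B3LYP-D3(BJ)/def2-SVP in the gas phase.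

Now the other end of the path, again level by level. The level of the geometry gives a reaction energy that comes to 8.8 kcal/mol in electronic energy between the reactant and the product, each at its lowest located minimum at B3LYP-D3(BJ)/def2-SVP in the gas phase. The swapped basis set brings a reaction energy that comes to 9.8 kcal/mol in electronic energy between the reactant and the product, each at its lowest located minimum at B3LYP-D3(BJ)/6-31G(d)//B3LYP-D3(BJ)/def2-SVP in the gas phase. The swapped functional brings a reaction energy that comes to 8.7 kcal/mol in electronic energy between the reactant and the product, each at its lowest located minimum at PBE0-D3(BJ)/def2-SVP//B3LYP-D3(BJ)/def2-SVP in the gas phase. The third single point yields a reaction energy that comes to 6.1 kcal/mol in electronic energy between the reactant and the product, each at its lowest located minimum at M06-2X/def2-TZVP//B3LYP-D3(BJ)/def2-SVP in the gas phase. The fourth yields a reaction energy that comes to 5.7 kcal/mol in electronic energy between the reactant and the product, each at its lowest located minimum at ωB97X-D/6-311+G(d,p)//B3LYP-D3(BJ)/def2-SVP in the gas phase.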